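`CC(C)C(=O)NC1=CC(=O)c2ccc([CH:3]=[O:1])nc2C1=O.[RuH:4]1<-2<-3<-4<-5<-6(<-[cH]7[cH]6[cH]5[cH]4[cH]2[cH]37)<-[NH:5](C)CC[O]1`

The organic partner is a quinolinedione, a pyridine ring fused to a quinone ring with its two ketone groups. An isobutyramide group sits on the quinone ring through its nitrogen, on the carbon next to one ketone, and the aldehyde, C3-O1, sits on the pyridine ring, on the carbon beside the ring nitrogen. In the drawing this partner holds no bond to Ru4, and it stands beside a ruthenium complex as the aldehyde of a quinolinedione: `CC(C)C(=O)NC1=CC(=O)c2ccc([CH:3]=[O:1])nc2C1=O.[RuH:4]1<-2<-3<-4<-5<-6(<-[cH]7[cH]6[cH]5[cH]4[cH]2[cH]37)<-[NH:5](C)CC[O]1>>CC(C)C(=O)NC1=CC(=O)c2ccc([CH2:3][OH:1])nc2C1=O.[Ru:4]<-1<-2<-3<-4<-56([N:5](CC[O]6)C)<-[cH]6[cH]1[cH]5[cH]4[cH]2[cH]63`.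

The two drawn molecules lie together as a single complex at the start and at the end. An arrow in the drawing marks a ligand atom that lends electrons to the metal, and arrows from neighbouring carbons stand together for one side-on hold. The neural network potential OrbMol v2 yielded the geometries and energies. Now read the metal. The ligands of Ru4 at the start include benzene and an amino alkoxide. All the carbons of the benzene ring hold Ru4 side-on, and the amino alkoxide forms a ring with the metal through N5 and its oxygen, with an ethylene bridge between them. Ru4 also carries H4, and N5 carries a methyl group and H5.

What happens here is the reduction of a carbonyl group by a ruthenium hydride and the amine bound beside it. By the drawing, C3-H4 and O1-H5 form while Ru4-H4 and N5-H5 break. Of the carbonyl groups on the organic partner, only the aldehyde changes, and it ends as a primary alcohol group on the pyridine ring. The ketones and the amide stay as drawn. The metal fragment keeps its benzene ring and its chelate.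

The drawing leaves some matters open. Which hydrogen is on the move at the transition state? The saddle point belongs to the move of the hydride, with the proton still on nitrogen. Does the path run as a single stage? A stop on the way, at an ion pair in which only the hydride has moved, is not ruled out by this method, and it would mean a second saddle point. In which arrangement do the partners meet? The aromatic ring on C3 faces the ring ligand of Ru4, and the opposite arrangement was not computed.

The shape comes next. Bond lengths at the start and the end are left out, as too few were checked. Of the forming bonds, C3-H4 is 1.45 Å at the top, and O1-H5 is 1.70 Å at the top. Of the breaking bonds, at the top Ru4-H4 measures 1.73 Å, and at the top N5-H5 measures 1.04 Å. O1-C3 is 1.26 Å at the top, and Ru4-N5 stands at 2.15 Å at the top. At the top the angle Ru4-H4-C3 comes to 149°, and the angle N5-H5-O1 measures 161° at the top.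

The energies come last. OrbMol v2 aims to copy ωB97M-V/def2-TZVPD, and a small network taught at this level on like steps corrected its electronic energies. Electronic energies hold no zero-point energy, while a hydrogen moves in this step. Numbers mean gas-phase electronic energy, counted from the starting minimum. The step passes over a barrier of 5.6 kcal/mol. One conformer and arrangement of the partners was followed, and a lower one may exist. Counted from the start, the final form is 7.4 kcal/mol lower.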